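Which bonds have to be made and broken in `C/[N:6]=[C:7](\C1CC1)[CH-:5][N+:2]#[C:8]c1cc(F)cc(F)c1>>C[n:6]1[c:7](C2CC2)[cH:5][n:2][c:8]1-c1cc(F)cc(F)c1`? Read the labels and you find one new bond, C8-N6, and as drawn none that breaks. As drawn, from left to right, this step is a ring closure of a C-imidoyl nitrile ylide to an imidazole.

Now walk along the chain. C8 carries the difluorophenyl ring and stands in a triple bond to N2, which bears a formal positive charge. N2 is joined to C5, the carbon with the formal negative charge. C5 is joined to C7, which carries the cyclopropyl group, and C7 stands in a double bond to N6, which carries the methyl group. What happens when the two ends of that chain meet? N6 and C8 join, so the five atoms N6, C7, C5, N2 and C8 make a five-membered ring. Write the product with localised bonds and you can read off the changes: C7-N6 drops to a single bond, C5-C7 rises to a double bond, and C8-N2 goes from a triple to a double bond.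

The saddle point and the minima on both sides were optimised at B3LYP-D3(BJ)/def2-SVP, and every other level you meet today is a single point on those geometries. So how high is the barrier on the way to this ring? And how far does that number differ from level to level? Keep one convention in mind: energies are given in electronic energy at B3LYP-D3(BJ)/def2-SVP in the gas phase and a barrier is counted from the reactant at its lowest located minimum, unless something else is named.

Let us take the shifts first, one functional after another. For the first move away from the geometry's own level, set against B3LYP-D3(BJ)/def2-SVP, M06-2X/6-311+G(d,p)//B3LYP-D3(BJ)/def2-SVP moves the barrier, counted from the reactant at its lowest located minimum, by 0.4 kcal/mol: the two values count as about the same; both barriers are in electronic energy in the gas phase. Turn to the next level, and set against B3LYP-D3(BJ)/def2-SVP, PBE0-D3(BJ)/def2-SVP//B3LYP-D3(BJ)/def2-SVP moves the barrier, counted from the reactant at its lowest located minimum, by 0.4 kcal/mol: the two values count as about the same; both barriers are in electronic energy in the gas phase. Turn again, and set against B3LYP-D3(BJ)/def2-SVP, ωB97M-V/def2-TZVP//B3LYP-D3(BJ)/def2-SVP moves the barrier, counted from the reactant at its lowest located minimum, by 0.7 kcal/mol: the two values count as about the same; both barriers are in electronic energy in the gas phase. One more, and set against B3LYP-D3(BJ)/def2-SVP, ωB97X-D/def2-SVP//B3LYP-D3(BJ)/def2-SVP moves the barrier, counted from the reactant at its lowest located minimum, by 0.8 kcal/mol: the two values count as about the same; both barriers are in electronic energy in the gas phase.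

Now for the barriers themselves, with the geometry's own level at the head of the list: with the saddle point and the minima on both sides kept as optimised at B3LYP-D3(BJ)/def2-SVP, the barrier in electronic energy above the reactant at its lowest located minimum in the gas phase comes to 1.6 kcal/mol at B3LYP-D3(BJ)/def2-SVP, 2.0 kcal/mol at M06-2X/6-311+G(d,p), 1.2 kcal/mol at PBE0-D3(BJ)/def2-SVP, 2.3 kcal/mol at ωB97M-V/def2-TZVP, 2.6 kcal/mol at ωB97X-D/6-311+G(d,p) and 2.4 kcal/mol at ωB97X-D/def2-SVP.

What about the other end of the path, the finished ring? The calculation assigns this closure a reaction energy of -62.3 kcal/mol between the reactant and the product, each at its lowest located minimum, in electronic energy at B3LYP-D3(BJ)/def2-SVP in the gas phase. Next stand a reaction energy of -68.3 kcal/mol between the reactant and the product, each at its lowest located minimum, in electronic energy at M06-2X/6-311+G(d,p)//B3LYP-D3(BJ)/def2-SVP in the gas phase and a reaction energy of -69.8 kcal/mol between the reactant and the product, each at its lowest located minimum, in electronic energy at PBE0-D3(BJ)/def2-SVP//B3LYP-D3(BJ)/def2-SVP in the gas phase. Then come a reaction energy of -69.1 kcal/mol between the reactant and the product, each at its lowest located minimum, in electronic energy at ωB97M-V/def2-TZVP//B3LYP-D3(BJ)/def2-SVP in the gas phase and a reaction energy of -68.4 kcal/mol between the reactant and the product, each at its lowest located minimum, in electronic energy at ωB97X-D/6-311+G(d,p)//B3LYP-D3(BJ)/def2-SVP in the gas phase. The list closes with a reaction energy of -70.9 kcal/mol between the reactant and the product, each at its lowest located minimum, in electronic energy at ωB97X-D/def2-SVP//B3LYP-D3(BJ)/def2-SVP in the gas phase.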